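`C[C:4](C(F)(F)F)=[CH2:8].CC(C)[C:6](=[O:2])[O:3][OH:1]`

Look at the two molecules as drawn, and begin with the alkene. C4 carries a methyl group and a trifluoromethyl group and is double-bonded to C8, a methylene end. In the other molecule, C6 carries an isopropyl group, the carbonyl oxygen O2 and O3, and O3 is joined to O1, which carries H1. Here is the reaction: `C[C:4](C(F)(F)F)=[CH2:8].CC(C)[C:6](=[O:2])[O:3][OH:1]>>C[C@:4]1(C(F)(F)F)[CH2:8][O:1]1.CC(C)[C:6]([OH:2])=[O:3]`

As drawn, from left to right, this step is an epoxidation of an alkene by a peracid (the Prilezhaev reaction).

What has to change? On the right, O1 bridges C4 and C8 in a three-membered ring, so C8-O1 and C4-O1 form. O1-O3 breaks, O1-H1 breaks, and the former H1 appears on O2 in the new bond H1-O2. C8-C4 drops to a single bond. On the acid side, C6-O2 drops to a single bond and O3-C6 gains double-bond character.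

You have one saddle point here, and it was optimised, with the minima on both sides, at B3LYP-D3(BJ)/def2-SVP in gas phase. Every other level is a single point on those geometries. How high is the barrier, then? And how far does that number differ from level to level? Energies are given in electronic energy at B3LYP-D3(BJ)/def2-SVP in the gas phase, unless something else is named, and a barrier is counted from the separated molecules.

Take the shifts one level at a time, and begin with the name that differs by one term. Here you have it: set against B3LYP-D3(BJ)/def2-SVP, B3LYP/def2-SVP//B3LYP-D3(BJ)/def2-SVP raises the barrier, counted from the separated molecules, by 4.6 kcal/mol, both in electronic energy in the gas phase. Next comes a second basis set: set against B3LYP-D3(BJ)/def2-SVP, B3LYP-D3(BJ)/def2-TZVP//B3LYP-D3(BJ)/def2-SVP raises the barrier, counted from the separated molecules, by 2.6 kcal/mol, both in electronic energy in the gas phase. Now take another functional on that basis set: set against B3LYP-D3(BJ)/def2-SVP, M06-2X/def2-TZVP//B3LYP-D3(BJ)/def2-SVP raises the barrier, counted from the separated molecules, by 16.1 kcal/mol, both in electronic energy in the gas phase. Back on the first basis set, there is another functional again: set against B3LYP-D3(BJ)/def2-SVP, PBE0-D3(BJ)/def2-SVP//B3LYP-D3(BJ)/def2-SVP raises the barrier, counted from the separated molecules, by 3.2 kcal/mol, both in electronic energy in the gas phase. The last level has its own functional and its own basis set: set against B3LYP-D3(BJ)/def2-SVP, ωB97X-D/6-311+G(d,p)//B3LYP-D3(BJ)/def2-SVP raises the barrier, counted from the separated molecules, by 9.6 kcal/mol, both in electronic energy in the gas phase.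

And the barriers themselves? On the geometries optimised at B3LYP-D3(BJ)/def2-SVP, the saddle point's and those of the minima on both sides, the barrier in electronic energy above the separated molecules in the gas phase comes to 15.4 kcal/mol at B3LYP-D3(BJ)/def2-SVP, 20.0 kcal/mol at B3LYP/def2-SVP, 18.0 kcal/mol at B3LYP-D3(BJ)/def2-TZVP, 31.5 kcal/mol at M06-2X/def2-TZVP, 18.6 kcal/mol at PBE0-D3(BJ)/def2-SVP and 25.0 kcal/mol at ωB97X-D/6-311+G(d,p).

Now turn to the two ends of the path. What separates the molecules on the left from those on the right? At the level of the geometries, the calculation gives a reaction energy of -47.8 kcal/mol at B3LYP-D3(BJ)/def2-SVP in the gas phase, in electronic energy, between the separate, relaxed molecules of the two sides. Take the levels in the same order as you did for the barriers, and you meet a reaction energy of -47.8 kcal/mol at B3LYP/def2-SVP//B3LYP-D3(BJ)/def2-SVP in the gas phase, in electronic energy, between the separate, relaxed molecules of the two sides. Then comes a reaction energy of -44.3 kcal/mol at B3LYP-D3(BJ)/def2-TZVP//B3LYP-D3(BJ)/def2-SVP in the gas phase, in electronic energy, between the separate, relaxed molecules of the two sides. After that you have a reaction energy of -52.8 kcal/mol at M06-2X/def2-TZVP//B3LYP-D3(BJ)/def2-SVP in the gas phase, in electronic energy, between the separate, relaxed molecules of the two sides. The next entry is a reaction energy of -53.2 kcal/mol at PBE0-D3(BJ)/def2-SVP//B3LYP-D3(BJ)/def2-SVP in the gas phase, in electronic energy, between the separate, relaxed molecules of the two sides. The last is a reaction energy of -51.3 kcal/mol at ωB97X-D/6-311+G(d,p)//B3LYP-D3(BJ)/def2-SVP in the gas phase, in electronic energy, between the separate, relaxed molecules of the two sides. Outside that comparison, ωB97M-V/def2-TZVP, which benchmarks usually find more accurate, gives this step a barrier of 27.2 kcal/mol on the same geometries. ωB97M-V/def2-TZVP also gives this step a reaction energy of -49.3 kcal/mol, though there it is not clearly the better level.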